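Student: Which bonds change in this step, and what stands on each side of it?

Tutor: Read the groups off the drawing, beginning at the reacting atoms: `CC[C:6](CC=O)([CH2:2]C)[S@@:9](C)=[O:3]>>CC/[C:6](CC=O)=[CH:2]\C.C[S:9][OH:3]`. As drawn, from left to right, this step is a sulfoxide syn elimination.

On the left stands one molecule, `CC[C:6]([CH2:2]C)(CC=O)[S@@:9](C)=[O:3]`. Its C6 has four neighbours: S9, C2, an ethyl group, and a methylene group that leads to the aldehyde group. C2 is itself the methylene carbon of a second ethyl group on C6. It carries a methyl group and two hydrogens, and H2 is one of these. S9 bears a methyl group and O3, is drawn double-bonded to O3, and is a stereocentre as drawn.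

On the right stand two molecules. The larger, `C/[CH:2]=[C:6](\CC)CC=O`, is an unsaturated aldehyde in which C6 and C2 are joined by a double bond, and C2 now bears one hydrogen beside its methyl group. The other, `C[S:9][OH:3]`, is methanesulfenic acid, in which O3 stands between S9 and H2.

H2-O3 is the one new bond, as H2 passes from C2 to O3. H2-C2 breaks, C6-S9 breaks, S9-O3 drops to a single bond, and C2-C6 rises to a double bond.

One set of geometries, optimised at B3LYP-D3(BJ)/def2-SVP, serves both levels; the energies are electronic, in the gas phase; reaction energies are differences between the separate, relaxed molecules of the two sides. From M06-2X/def2-TZVP to ωB97M-V/def2-TZVP this step's reaction energy goes from 13.2 kcal/mol to 14.9 kcal/mol; that is a shift of +1.7 kcal/mol. Among the 121 steps counted for this class, the same change of level shifts the reaction energy by +1.9 kcal/mol in the median, by +1.5 kcal/mol to +2.4 kcal/mol in eight of ten; this step, one of those counted, lies inside that span. For a further step of this class, the estimate of the reaction energy at ωB97M-V/def2-TZVP is the value at M06-2X/def2-TZVP plus 1.9 kcal/mol, usually to within 0.5 kcal/mol, that span's farthest reach from its median; that margin is on the change of level alone. This step by the rule: 13.2 kcal/mol plus 1.9 kcal/mol comes to 15.1 kcal/mol; the calculation at ωB97M-V/def2-TZVP has 14.9 kcal/mol, 0.2 kcal/mol away, inside the margin; the rule aside, 1.7 kcal/mol separates the value at M06-2X/def2-TZVP from the value at ωB97M-V/def2-TZVP.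

How often such an estimate holds was counted on some computed cases of the class; for further cases it may hold less often.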